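`C/[N:5]=[C:8](\C)[C:3](N)=[C:9](C)C`

What does exchanging the methyl group on C8 for a hydroxy group do to the closure of a four-membered ring? The methyl member starts from `C/[N:5]=[C:8](\C)[C:3](N)=[C:9](C)C` and the hydroxy member from `C/[N:5]=[C:8](\O)[C:3](N)=[C:9](C)C`. The two reactants share everything else: a methyl group on N5, an amino group on C3 and two methyl groups on C9. In each reaction C9-N5 forms and closes a ring of four atoms, N5, C9, C3 and C8, giving `C[C:8]1=[C:3](N)[C:9](C)(C)[N:5]1C` and `C[N:5]1[C:8](O)=[C:3](N)[C:9]1(C)C`. Along the way C3-C9 drops to a single bond, C3-C8 rises to a double bond and C8-N5 drops to a single bond.

The varied group therefore sits directly on a reacting atom. C8 is no end of the new bond, yet it holds two of the changing bonds and is attached to N5, one end of C9-N5. The carbon end, C9, lies across the ring from C8. Several questions are open. How high is the barrier with each group? How long is the new bond at each transition state? What charge sits at its two ends? Where does each step end?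

The barrier comes first. Energies are given in electronic energy at ωB97M-V/def2-TZVP//B3LYP-D3(BJ)/def2-SVP in the gas phase, unless something else is named, and a barrier is counted from the minimum at the reactant end of the path. Going from the methyl member to the hydroxy member raises the barrier in electronic energy above the minimum at the reactant end of the path at ωB97M-V/def2-TZVP//B3LYP-D3(BJ)/def2-SVP in the gas phase by 9.0 kcal/mol, from 41.3 kcal/mol to 50.3 kcal/mol.

Next come the transition states, where the reacting atoms form a ring of four atoms. In what follows, by bond order is meant the Wiberg bond order in the IAO basis, by charge the IAO charge, at B3LYP-D3(BJ)/def2-SVP. In the calculation, the transition state is central in both members. The bond to examine now is the new one. For this bond, C9-N5 at the transition state of the methyl member, 2.10 Å, is longer than that bond at the transition state of the hydroxy member, 2.06 Å. At its carbon end, the charge on C9 at the transition state of the hydroxy member, 0.18 e, is more positive than that at the transition state of the methyl member, 0.15 e. Its nitrogen end shows a charge of -0.30 e on N5 at the transition state of the methyl member and a charge of -0.32 e on N5 at the transition state of the hydroxy member.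

Where does each step end, relative to its open-chain reactant? Here the reaction energy in electronic energy between the minima at the two ends of the path at ωB97M-V/def2-TZVP//B3LYP-D3(BJ)/def2-SVP in the gas phase for the methyl member, 9.8 kcal/mol, is lower than that for the hydroxy member, 24.6 kcal/mol.

How far does the effect on the barrier depend on the method of calculation? The methyl member has a barrier for the methyl member of 39.5 kcal/mol in electronic energy above the minimum at the reactant end of the path at B3LYP-D3(BJ)/def2-SVP in the gas phase. The hydroxy member comes to a barrier for the hydroxy member of 51.3 kcal/mol in electronic energy above the minimum at the reactant end of the path at B3LYP-D3(BJ)/def2-SVP in the gas phase.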